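`CC(=O)/[CH:6]=[CH:4]/[CH:8]=[CH2:3].C[N:5]=[O:1]>>CC(=O)[C@H:6]1[CH:4]=[CH:8][CH2:3][O:1][N:5]1C`

`[CH2:6]=[CH:4][CH:8]=[CH2:3].C[N:5]=[O:1]>>C[N:5]1[CH2:6][CH:4]=[CH:8][CH2:3][O:1]1`

As drawn, from left to right, either reaction is a hetero-Diels-Alder reaction of a diene with a heterodienophile.

In the acetyl member and the hydrogen member alike, the heterodienophile is nitrosomethane, with a methyl group on N5 and N5 doubly bonded to O1, and the four diene carbons run in a chain through C6, C4, C8 and C3. The same two bonds form in each: C6-N5 forms between one end of the diene and the nitrogen, and C3-O1 forms between the other end and the oxygen. No bond breaks outright as drawn. Instead, N5-O1 drops to a single bond, C6-C4 drops to a single bond, C8-C3 drops to a single bond, and C4-C8 rises to a double bond. The diene of the hydrogen member is butadiene, with C6 and C3 both methylene ends. The diene of the acetyl member carries an acetyl group in place of one hydrogen on C6. That group is the one change between the members, and it sits directly on an atom that receives a new bond. Each product is a six-membered ring of O1, N5, C6, C4, C8 and C3, with a methyl group on N5 and a double bond between C4 and C8. In the acetyl member's product, the acetyl group stands on C6, next to N5, and C6 is a stereocentre as drawn; in the hydrogen member's product, C6 is a methylene group.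

No lower barrier is named where the two lie within 1.0 kcal/mol; one set of geometries, from B3LYP-D3(BJ)/def2-SVP, serves both levels; the barriers are told in electronic energy, in the gas phase; both members' barriers are counted from the separated molecules. Each member's transition state is the exo one; the endo paths are not compared here.

At B3LYP/def2-SVP the calculation gives 19.3 kcal/mol for the acetyl member and 17.3 kcal/mol for the hydrogen member: the two lie 2.0 kcal/mol apart, and the hydrogen member has the lower barrier.

The acetyl member's barrier stands at 11.3 kcal/mol and the hydrogen member's at 11.6 kcal/mol at B3LYP-D3(BJ)/def2-SVP; the gap, 0.3 kcal/mol, is too close to call.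

With the change of level the acetyl member's barrier moves by -8.0 kcal/mol and the hydrogen member's by -5.7 kcal/mol; the gap between the two, counted as the hydrogen member's barrier less the acetyl member's, changes from -2.0 kcal/mol to +0.3 kcal/mol, by 2.3 kcal/mol.

Taking the counted pairs of the class together, 509 pairs of 516 reactions, a barrier's move has a median size of 7.2 kcal/mol, a gap's move one of 0.3 kcal/mol, and eight of ten gaps move by no more than 0.8 kcal/mol; of the 349 pairs whose gap is called at B3LYP/def2-SVP, the order is kept at B3LYP-D3(BJ)/def2-SVP by 322, turned round by 2 and too close to call for 25; this pair is among those counted.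

With a further pair of the class in view, the gap at B3LYP/def2-SVP carries over to B3LYP-D3(BJ)/def2-SVP as it is, within 0.8 kcal/mol in eight cases of ten; a barrier by itself moves by 7.2 kcal/mol in the median, at least twice as far as a gap (0.3 kcal/mol); the 0.8 kcal/mol comes from the spread of the gaps' moves and holds nothing of the error of either level.

This pair's gap moves by 2.3 kcal/mol, beyond the 0.8 kcal/mol that eight of ten keep; the order of the two is called at B3LYP/def2-SVP and too close to call at B3LYP-D3(BJ)/def2-SVP.

How often such an estimate holds was counted on some computed cases of the class; for further cases it may hold less often.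

B3LYP-D3(BJ)/def2-SVP puts the barriers too low: on the same geometries ωB97M-V/def2-TZVP gives 20.3 kcal/mol for the acetyl member and 21.9 kcal/mol for the hydrogen member. By those values the acetyl member has the lower barrier.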